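Notes to self on `O=[CH:9]NCC[OH:1]>>[H][H].O=[C:9]1NCC[O:1]1`. The forecaster pictured the hydroxyl oxygen swinging onto the formyl carbon, with the two hydrogens expected to leave as a pair.

What the drawing itself shows: the reactant `O=[CH:9]NCC[OH:1]` is an open chain with a formyl group at one side and a hydroxyl group at the other. In the products `O=[C:9]1NCC[O:1]1` and `[H][H]` there is a five-membered ring plus dihydrogen. Four bonds change. O1-C9 forms and H1-H9 forms. C9-H9 breaks and O1-H1 breaks. The reacting atoms O1, C9, H9 and H1 make a ring of four atoms at the transition state.

Now the forecaster's reasoning toward the barrier. The forecaster thought the hydrogen on oxygen would be protic, and that the formyl hydrogen would turn hydridic once the oxygen pushed electron density into the carbon. It reasoned that this polarity should help. The forecaster argued that the amide nitrogen would make the carbonyl carbon a poorer target for the oxygen. The forecaster judged four-centre losses of dihydrogen to be intrinsically costly, because the orbitals would be poorly aligned in such a tight ring. A high barrier was therefore expected.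

On geometry, the forecaster expected the new bond between the two hydrogens to be well developed at the saddle point and only somewhat stretched. The carbon-oxygen contact was expected to be longer than a normal single bond, since the forecaster pictured the carbon between trigonal and tetrahedral. The forecaster reasoned that the hydrogen motions would be advanced and the heavy-atom bonding less so. The forecaster concluded that the transition state would be central.

The energies at B97-D3/def2-mSVP are electronic energies with zero-point energy in the gas phase, each side as the set optimised it, the molecules of a side together as one complex: the energies and the saddle point come from the data set of Grambow, Pattanaik and Green, which checked that the motion of the imaginary mode fits the bonds that change and reports no path followed down from the saddle point. Ours, at B3LYP-D3(BJ)/def2-SVP on the set's geometries, are the bond orders (Wiberg, IAO basis), the IAO charges and any energy named at that level.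

Geometry of the four-atom ring next. The calculation gives lengths of 0.95 Å for H1-H9 and 1.91 Å for O1-C9 and 1.65 Å for C9-H9 and 1.32 Å for O1-H1 at the transition state. For reference on the breaking side, the calculation gives a C9-H9 distance of 1.11 Å in the reactant and an O1-H1 distance of 0.99 Å. On the forming side it gives an H1-H9 distance of 0.75 Å in the products' complex and an O1-C9 distance of 1.39 Å. The mode at the saddle point has a single imaginary frequency of 1497i cm-1.

How far has each bond come? For the forming pair: H1-H9 stands at 45% of its change in bond order at the transition state, and O1-C9 stands at 40% of its change in bond order. For the breaking pair: C9-H9 stands at 68% of its change in bond order, and O1-H1 stands at 56% of its change in bond order. Comparing forming and breaking at carbon: C9-H9 is further along than O1-C9 at the transition state. Over the whole ring: the four forming and breaking bonds have made 53% of their change in bond order on average at the transition state.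

Charges, to check the polarity of the two hydrogens. The calculation gives H9 with a charge of 0.10 e in the reactant and H1 with a charge of 0.33 e. At the saddle point it gives H9 with a charge of -0.14 e at the transition state and H1 with a charge of 0.22 e. For the carbon, the calculation gives C9 with a charge of 0.30 e in the reactant, against C9 with a charge of 0.51 e at the transition state.

Energies. The calculation gives a barrier of 70.9 kcal/mol above the reactant. Between the two sides it gives a reaction energy of 1.2 kcal/mol. For the way back it gives a reverse barrier of 69.7 kcal/mol above the products' complex.

Verdicts, item by item. On the barrier: the blind forecast of 68.0 kcal/mol for the barrier was 2.9 kcal/mol too low. On the hydrogen pair: the blind forecast of 1.05 Å for H1-H9 at the transition state was 0.10 Å too long, which counts as a hit. On the ring-closing contact: the forecast of 1.75 Å for O1-C9 was 0.16 Å too short. On the character of the saddle point: the blind forecast that the transition state would be central holds: the saddle point is central.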